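Look first at what sits on the reacting atoms. The ring partner is `N#C[c:2]1[cH:6][cH:8]o[cH:5]1`, a ring of five atoms with one oxygen. C5 and C8 are the two carbons next to that oxygen, and the cyano group stands on C2, the neighbour of C5. The other partner is `C[C:9]([N+](=O)[O-])=[CH2:3]`. Its C9 bears a methyl group and a nitro group, and C3 is a plain methylene end. What has to happen? C8-C9 forms and C5-C3 forms, and the product `C[C@@:9]1([N+](=O)[O-])[CH2:3][C@H:5]2O[C@@H:8]1[CH:6]=[C:2]2C#N` carries an oxygen bridge and a C9 with four non-hydrogen neighbours.

How high would you put the climb with no computer at hand? The forecaster reasoned that the cyano group deactivates the ring partner as a whole. It reasoned that the methyl group on C9 hampers bond making there, and that it takes away some of the alkene's appetite for electrons. Both effects should push the barrier up. For the reaction energy, the forecaster argued that two pi bonds are traded for two sigma bonds, which should pay. It thought that the loss of the ring's special stability and the cost of the bicyclic skeleton would eat into that gain.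

Now the numbers need a convention: the level is ωB97M-V/def2-TZVP//B3LYP-D3(BJ)/def2-SVP in the gas phase and the energies are given in electronic energy, unless something else is named; a barrier is counted from the separated molecules. The saddle point, endo, with the reacting atoms in a ring of six atoms, stands for a 19.8 kcal/mol barrier in electronic energy above the separated molecules at ωB97M-V/def2-TZVP//B3LYP-D3(BJ)/def2-SVP in the gas phase. On the climb: the blind forecast of 23.0 kcal/mol for the barrier in electronic energy above the separated molecules at ωB97M-V/def2-TZVP//B3LYP-D3(BJ)/def2-SVP in the gas phase lies 3.2 kcal/mol over the calculated value. The blind forecast of -16.0 kcal/mol for the reaction energy in electronic energy between the separate, relaxed molecules of the two sides at ωB97M-V/def2-TZVP//B3LYP-D3(BJ)/def2-SVP in the gas phase lies 0.3 kcal/mol under the calculated value and counts as a hit.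

Is that number the barrier? It is one of them. Zero-point energy is the vibrational energy that a molecule keeps even in its lowest state. With it you get a 21.1 kcal/mol barrier in electronic energy with zero-point energy above the separated molecules at ωB97M-V/def2-TZVP//B3LYP-D3(BJ)/def2-SVP in the gas phase. Next in line is a 20.6 kcal/mol barrier in enthalpy above the separated molecules at ωB97M-V/def2-TZVP//B3LYP-D3(BJ)/def2-SVP in the gas phase. Then comes the step to free energy: going from electronic energy to free energy (harmonic, 1 atm) at B3LYP-D3(BJ)/def2-SVP in the gas phase raises the barrier, counted from the separated molecules, by 14.8 kcal/mol. With the low modes treated separately, the same saddle point means a 34.9 kcal/mol barrier in free energy (low modes after Grimme, 1 atm) above the separated molecules at ωB97M-V/def2-TZVP//B3LYP-D3(BJ)/def2-SVP in the gas phase. Change the standard state and you read a 33.0 kcal/mol barrier in free energy (low modes after Grimme, 1 M) above the separated molecules at ωB97M-V/def2-TZVP//B3LYP-D3(BJ)/def2-SVP in the gas phase.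

What do other levels make of the same geometries? Side by side, the barrier in electronic energy above the separated molecules in the gas phase, always with the saddle point and the minima on both sides as optimised at B3LYP-D3(BJ)/def2-SVP, comes to 13.7 kcal/mol at B3LYP-D3(BJ)/def2-SVP, 22.1 kcal/mol at B3LYP/6-31G(d), 17.8 kcal/mol at B3LYP-D3(BJ)/def2-TZVP, 16.5 kcal/mol at M06-2X/6-311+G(d,p) and 19.8 kcal/mol at ωB97M-V/def2-TZVP.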